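The rings here are a fluorinated quinoline, a piperidine joined to it through its own nitrogen, and a piperazine joined to it through a carbonyl bridge, and your question concerns how that piperazine moves.

Here is the molecule: `c1cc(cc2c(N3CCC(C#N)(CC3)C)c(cnc21)[C:3](=[O:1])[N:2]1[CH2:4][CH2:8][N:5]([CH2:7][CH2:6]1)S(CC)(=O)=O)F`

No bond forms or breaks: this is a piperazine ring passing out of its chair.

Follow the ring round as C8-C4-N2-C6-C7-N5. The carbons C4, C8, C6 and C7 carry only hydrogens, and all the substitution sits on the nitrogens.

The origin of geometries and energies is the neural network potential OrbMol v2.

On N2 sits the carbonyl carbon C3, double-bonded to O1, which leads to the quinoline at the position beside the piperidine. On N5 sits an ethylsulfonyl group. Far from the moving ring, the piperidine holds a methyl and a cyano group on the carbon opposite its nitrogen.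

The drawing leaves some questions open. Which shapes does the ring settle into? Does N5 stay pyramidal under its sulfonyl group? Does the amide at N2-C3 stay flat while the ring folds? What does the passage cost?

From the chair the ring goes over to a boat-like form. In the chair the sum of the three bond angles at N5 is about 355°, at the transition state 360°, in the boat-like form about 360°.

The potential stands in for ωB97M-V with def2-TZVPD.

At the amide end, the answer is just as direct: the departure from flat about N2-C3 is about 0° in the transition structure.

Gas-phase electronic energy is meant, measured from the first minimum.

The path from the chair passes through a saddle point 7.7 kcal/mol above the start.

The path started from a single initial conformer.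

The step ends 2.5 kcal/mol above its start, and the boat-like form sits behind a barrier of 5.2 kcal/mol for the way back.

The other chair lies beyond this step and was left out.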